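The bonds to be made and broken can be read from `CC(C)(C)[C:3](C)(C)[C:8](=O)[N-:2][Br:6]>>CC(C)(C)[C:3](C)(C)[N:2]=[C:8]=O.[Br-:6]`: C3-N2 forms, C3-C8 breaks and N2-Br6 breaks. C8-N2 rises to a double bond. The reactant is an anion: N2 carries the negative charge and Br6, C8 is a carbonyl carbon, and C3 bears two methyl groups and a tert-butyl group. On the product side C3 stands on N2, and Br6 has left as bromide. The step drawn here, read from left to right, is a Hofmann rearrangement of an N-haloamide anion to an isocyanate and a halide ion.

The saddle point of this step can be quoted as several numbers, all correct. How high is it in each kind of energy? From which starting point is the count made? Where does the step end?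

Throughout, unless the sentence names something else, read every energy as electronic energy at ωB97M-V/def2-TZVP on geometries from B3LYP-D3(BJ)/ma-def2-SVP (with p functions on hydrogen) in a conductor-like polarizable continuum model of water and every barrier as measured from the reactant at its lowest located minimum; the geometries were optimised in that medium too. For this step the calculation gives an 18.7 kcal/mol barrier at ωB97M-V/def2-TZVP//B3LYP-D3(BJ)/ma-def2-SVP (with p functions on hydrogen) in a conductor-like polarizable continuum model of water, in electronic energy, above the reactant at its lowest located minimum. Next comes a 17.2 kcal/mol barrier at ωB97M-V/def2-TZVP//B3LYP-D3(BJ)/ma-def2-SVP (with p functions on hydrogen) in a conductor-like polarizable continuum model of water, in electronic energy with zero-point energy, above the reactant at its lowest located minimum. The step then shows a 17.5 kcal/mol barrier at ωB97M-V/def2-TZVP//B3LYP-D3(BJ)/ma-def2-SVP (with p functions on hydrogen) in a conductor-like polarizable continuum model of water, in enthalpy, above the reactant at its lowest located minimum. The same climb can also be stated as a shift: going from electronic energy to enthalpy at B3LYP-D3(BJ)/ma-def2-SVP (with p functions on hydrogen) in a conductor-like polarizable continuum model of water lowers the barrier, counted from the reactant at its lowest located minimum, by 1.2 kcal/mol.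

The free energy of activation is the free-energy difference between the saddle point and the starting state, the quantity that enters the rate constant in transition-state theory. In the harmonic treatment the calculation arrives at a 16.4 kcal/mol barrier at ωB97M-V/def2-TZVP//B3LYP-D3(BJ)/ma-def2-SVP (with p functions on hydrogen) in a conductor-like polarizable continuum model of water, in free energy (harmonic, 1 atm), above the reactant at its lowest located minimum. Its counterpart for the low modes is a 16.7 kcal/mol barrier at ωB97M-V/def2-TZVP//B3LYP-D3(BJ)/ma-def2-SVP (with p functions on hydrogen) in a conductor-like polarizable continuum model of water, in free energy (low modes after Grimme, 1 atm), above the reactant at its lowest located minimum. For that treatment, going from electronic energy to free energy (low modes after Grimme, 1 atm) at B3LYP-D3(BJ)/ma-def2-SVP (with p functions on hydrogen) in a conductor-like polarizable continuum model of water lowers the barrier, counted from the reactant at its lowest located minimum, by 2.0 kcal/mol. At the other standard state, the harmonic treatment gives a 16.4 kcal/mol barrier at ωB97M-V/def2-TZVP//B3LYP-D3(BJ)/ma-def2-SVP (with p functions on hydrogen) in a conductor-like polarizable continuum model of water, in free energy (harmonic, 1 M), above the reactant at its lowest located minimum and the low-mode treatment gives a 16.7 kcal/mol barrier at ωB97M-V/def2-TZVP//B3LYP-D3(BJ)/ma-def2-SVP (with p functions on hydrogen) in a conductor-like polarizable continuum model of water, in free energy (low modes after Grimme, 1 M), above the reactant at its lowest located minimum.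

The reactant is one anion, so no complex of two partners enters the count. A second starting point lies on the path itself, and counted from it the step has an 18.2 kcal/mol barrier at ωB97M-V/def2-TZVP//B3LYP-D3(BJ)/ma-def2-SVP (with p functions on hydrogen) in a conductor-like polarizable continuum model of water, in electronic energy, above the minimum at the reactant end of the path.

Beyond the saddle point lie the isocyanate `CC(C)(C)C(C)(C)N=C=O` and bromide `[Br-]`. The calculation reaches a -50.6 kcal/mol reaction energy at B3LYP-D3(BJ)/ma-def2-SVP (with p functions on hydrogen) in a conductor-like polarizable continuum model of water, in electronic energy, between the minima at the two ends of the path. The step ends with a -47.3 kcal/mol reaction energy at ωB97M-V/def2-TZVP//B3LYP-D3(BJ)/ma-def2-SVP (with p functions on hydrogen) in a conductor-like polarizable continuum model of water, in electronic energy, between the minima at the two ends of the path.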